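`C[C:5]1=[CH:6][S:2][C@H:8]1c1ccc([N+](=O)[O-])cc1`

Notes to self, reading the drawing. The reactant is a four-membered ring with one sulfur in it. S2 carries no substituent and is bonded to C6 and C8. C5 carries a methyl group, C6 next to it carries a hydrogen, and C5 and C6 share the ring's double bond. C8 carries a hydrogen and a para-nitrophenyl group, and it is drawn as a stereocentre. The whole reaction as drawn is `C[C:5]1=[CH:6][S:2][C@H:8]1c1ccc([N+](=O)[O-])cc1>>C/[C:5]([CH:6]=[S:2])=[CH:8]\c1ccc([N+](=O)[O-])cc1`. The step drawn here, read from left to right, is a four-electron ring opening of a 2H-thiete.

Now the bonds, by label. S2-C8 breaks, and with that the ring is gone: the product is an open chain. S2-C6 rises to a double bond, which leaves S2 as a terminal sulfur on C6, and C6 bears its hydrogen. C5-C8 rises to a double bond, with the methyl group on C5 and the hydrogen and the para-nitrophenyl group on C8, which is now an alkene carbon and a stereocentre no longer. C6-C5 drops to a single bond, the link between the two new double bonds.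

Both barriers start from the reactant at its lowest located minimum; B3LYP-D3(BJ)/def2-SVP is the level of geometries, harmonic frequencies and energies alike; the gas is ideal, 1 atm, 298.15 K; in this class one molecule passes through the saddle point. From electronic to Gibbs free energy a barrier adds three changes: zero-point energy, thermal enthalpy, and entropy times minus the temperature. On this step a correction of -2.0 kcal/mol links the electronic barrier, 20.0 kcal/mol, to the barrier in free energy, 18.0 kcal/mol. One molecule keeps its translation and nearly all its rotation: the entropy term alone comes to -0.9 kcal/mol. Four in five corrections among 106 counted steps of this class fall between -1.9 kcal/mol and -0.5 kcal/mol; the median is -1.2 kcal/mol; the step told here lies under that range. The electronic barrier of a further step, lowered by 1.2 kcal/mol, estimates the barrier in free energy; the margin, 0.7 kcal/mol, was enough for at least four in five counted steps. Here: 18.8 kcal/mol with the median correction, 18.0 kcal/mol by the calculation: 0.8 kcal/mol apart, outside the margin. On the same geometries the more reliable ωB97M-V/def2-TZVP gives this step an electronic barrier of 28.0 kcal/mol.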